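How high is the barrier of the step `C1[C@@H]([C@H](CC2=C1C[N:8](C2)C)OC(=O)C)OC(C)=O.C[CH2:2][Br:9]>>O=C(C)O[C@H]1CC2C[N+:8]([CH2:2]C)(C)CC=2C[C@@H]1OC(=O)C.[Br-:9]`, and what does that number stand for?

The substrate holds a five-membered ring fused to a six-membered ring; the two fusion carbons share a double bond, and the six-membered ring bears two acetoxy groups on neighbouring carbons. N8 is the ring nitrogen, and it carries a methyl group and two methylene groups. In the bromoethane, C2 is a methylene carbon that carries a methyl group and Br9. On the product side N8 bears four carbon groups and a positive formal charge, and Br9 stands alone as bromide. N8-C2 forms and C2-Br9 breaks. What happens here is an SN2 attack on an alkyl halide by a tertiary amine.

How high does the saddle point lie? How does that height change with the kind of energy? From where is it counted?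

Throughout, counting starts at the separate molecules, with gas-phase electronic energy, where nothing else is named. Behind both geometries and energies stands OrbMol v2, which is a neural network potential. In the calculation the step has a barrier that comes to 23.4 kcal/mol in electronic energy above the separated molecules. The barrier rests on a single initial conformer.

The next kind of energy is free energy, and in the treatment of low modes after Grimme each vibration's entropy lies between that of a harmonic oscillator and that of a free rotor, the softer the vibration the closer to the rotor, while zero-point energy and enthalpy stay harmonic. On the scale of free energy (low modes treated after Grimme, 298 K, 1 atm), the barrier from the isolated molecules lies 13.8 kcal/mol above its value in electronic energy. In free energy the step has a barrier that comes to 37.2 kcal/mol in free energy above the isolated molecules.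

The two partners offer two zeros, the isolated molecules and the pair that they form. Back in electronic energy, the same saddle point gives a barrier that comes to 27.7 kcal/mol in electronic energy above the partners' complex. From the two partners' complex the electronic barrier is 4.3 kcal/mol higher than from the separate molecules. In free energy the calculation shows a barrier that comes to 30.1 kcal/mol in free energy above the complex of both partners. The potential aims to copy ωB97M-V/def2-TZVPD.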